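Start with the groups around the reacting atoms in the step as drawn: `C[CH:6]([CH3:4])[N+:3](C)(C)[CH-:9]C#N>>C[CH:6]=[CH2:4].C[N:3](C)[CH2:9]C#N`. The step drawn here, read from left to right, is an alpha',beta elimination of a free ammonium ylide over five centres, the ylide carbon taking the beta hydrogen, giving an alkene and a tertiary amine. What sits on N3? It has a formal positive charge and four carbon substituents: two methyl groups, C6 and C9. And on its neighbours? C9 has the formal negative charge and bears one hydrogen and the cyano group. C6 bears one hydrogen, a methyl group and C4, and C4 is a methyl carbon with H4 among its three hydrogens. Which bonds change? H4-C4 breaks, H4-C9 forms, C6-N3 breaks, and C4-C6 rises to a double bond. What is new in the products? N3 is a neutral nitrogen holding three carbon substituents, C9 is a neutral methylene carbon bearing the former H4 and the cyano group, and C4 is a methylene end. Both barriers start from the reactant at its lowest located minimum; B3LYP-D3(BJ)/def2-SVP is the level of geometries, harmonic frequencies and energies alike; the gas is ideal, 1 atm, 298.15 K; in this class one molecule passes through the saddle point. A free energy of activation holds more than the electronic barrier: the changes in zero-point energy and thermal enthalpy, and the entropy change times minus the temperature. -4.6 kcal/mol: that is the correction of this step, whose barrier is 12.7 kcal/mol in electronic energy and 8.1 kcal/mol in free energy. By itself the entropy term is -1.0 kcal/mol: on one molecule's way to the saddle point, translation and nearly all rotation stay as they were. In the 35 steps counted for this class the median correction is -2.9 kcal/mol, four in five from -4.2 kcal/mol to -1.5 kcal/mol; this step's correction lies under that range. With 2.9 kcal/mol taken off, the electronic barrier met the barrier in free energy within 1.4 kcal/mol in at least four of five counted steps; the same serves for a further step of the class. Tried on this step: 12.7 kcal/mol with 2.9 kcal/mol taken off comes to 9.8 kcal/mol; the calculation gives 8.1 kcal/mol: 1.7 kcal/mol off, outside the margin.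

How often such an estimate holds was counted on some computed cases of the class; for further cases it may hold less often.

This step's electronic barrier is better taken from ωB97M-V/def2-TZVP, which on the same geometries gives 24.5 kcal/mol.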